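`COC(OC)[C:7](=[C:5]=[O:8])[C:6](C)=[O:1].[CH:3]#[CH:9]`

In both reactions acetylene meets an acylketene in which a methyl ketone and a ketene share the carbon C7, and the third group on C7 is the one that varies. For the dimethoxymethyl member the reaction is drawn as `COC(OC)[C:7](=[C:5]=[O:8])[C:6](C)=[O:1].[CH:3]#[CH:9]>>COC(OC)[c:7]1[c:5](=[O:8])[cH:9][cH:3][o:1][c:6]1C`. The trifluoromethyl member starts from `C[C:6](=[O:1])[C:7](C(F)(F)F)=[C:5]=[O:8]` and the same acetylene. The ketone oxygen O1 stands on C6, the ketene oxygen O8 stands on C5, and the two acetylene carbons are C3 and C9. O1-C3 forms and C5-C9 forms. Each drawn product holds a six-membered ring with one oxygen in it. Along that ring, O1-C6 drops to a single bond, C7-C5 drops to a single bond and C6-C7 rises to a double bond, while the triple bond of acetylene ends as a double bond. The varied group stands on C7, an atom that forms no new bond to acetylene. It sits next to C5, one of the two atoms that take up a new bond, and O1 is two bonds from C7, through C6.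

The forecaster reasoned that the heterodiene would be electron-poor and acetylene a poor donor. It reasoned that the barrier should depend on how low the acceptor orbital lay and how electrophilic C5 was. The forecaster expected the trifluoromethyl group to pull density out of C7 and to make C5 more electrophilic. The dimethoxymethyl group was expected to withdraw only weakly and to leave C5 less activated. The forecaster concluded that the trifluoromethyl member would have the lower barrier. It also guessed a gap by which that member would lie below the other. The level is ωB97M-V/def2-TZVP//B3LYP-D3(BJ)/def2-SVP in the gas phase and the energies are given in electronic energy, unless something else is named; a barrier is counted from the separated molecules. The blind forecast that the trifluoromethyl member would have the lower barrier holds: the barrier in electronic energy above the separated molecules at ωB97M-V/def2-TZVP//B3LYP-D3(BJ)/def2-SVP in the gas phase for the trifluoromethyl member, 22.4 kcal/mol, is lower than that for the dimethoxymethyl member, 24.9 kcal/mol. Now the size of the effect. The blind forecast of 2.0 kcal/mol for the gap by which the trifluoromethyl member would lie below the other, both barriers taken in electronic energy above the separated molecules at ωB97M-V/def2-TZVP//B3LYP-D3(BJ)/def2-SVP in the gas phase, came out 0.5 kcal/mol too small, which counts as a hit. With the group on C7 exchanged, the barrier in electronic energy above the separated molecules at ωB97M-V/def2-TZVP//B3LYP-D3(BJ)/def2-SVP in the gas phase of the dimethoxymethyl member lies 2.5 kcal/mol above that of the trifluoromethyl member.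

The transition states come next, and the measure for them has to be fixed. By bond order is meant the Wiberg bond order in the IAO basis, at B3LYP-D3(BJ)/def2-SVP. As to the position on the path, the transition state is early in both members. The group stands on C7, beside C5. The bond to ask about next is C5-C9, and then O1-C3 at the other end of the chain. For these two bonds and their mean, the two members are about the same in the mean share of their change in bond order that the two forming bonds have made, the share of its change in bond order that O1-C3 has made and the share of its change in bond order that C5-C9 has made, all at the transition state. Inside one member the two forming bonds can be ranked: C5-C9 is further along than O1-C3 at the transition state of the trifluoromethyl member. Synchronicity puts a number on how evenly the bonds change: the synchronicity at the transition state of the trifluoromethyl member, 0.68, is smaller than that at the transition state of the dimethoxymethyl member, 0.79. The step ends in the ring products, and between them the reaction energy in electronic energy between the separate, relaxed molecules of the two sides at ωB97M-V/def2-TZVP//B3LYP-D3(BJ)/def2-SVP in the gas phase for the dimethoxymethyl member, -58.0 kcal/mol, is lower than that for the trifluoromethyl member, -56.4 kcal/mol. Finally, the pair of barriers can be read once again: the barrier in electronic energy above the separated molecules at B3LYP-D3(BJ)/def2-SVP in the gas phase for the dimethoxymethyl member, 17.5 kcal/mol, is higher than that for the trifluoromethyl member, 15.1 kcal/mol.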